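The cyclopropyl member is drawn as `O=c1o[cH:4][cH:6][cH:3][cH:9]1.C1CC1[CH:2]=[CH2:8]>>O=C1O[C@H:4]2[CH:6]=[CH:3][C@@H:9]1[CH2:8][C@H:2]2C1CC1`, and the propyl member as `O=c1o[cH:4][cH:6][cH:3][cH:9]1.CCC[CH:2]=[CH2:8]>>CCC[C@H:2]1[C@H:4]2OC(=O)[C@H:9]([CH:3]=[CH:6]2)[CH2:8]1`. One class holds both reactions shown: taken from left to right as drawn, either one is a Diels-Alder reaction of a 2-pyrone with an alkene.

The single change between the two structures is the group on C2: a three-membered carbocycle in the cyclopropyl member, an open chain of three carbons in the propyl member. On the left-hand side of each reaction stand two separate molecules, the pyrone and a terminal alkene that carries the group. On the right-hand side stands one bridged bicyclic molecule. Its two new bonds, the same in both members, are C9-C8 and C4-C2: they tie the alkene carbons to the pyrone carbon next to the carbonyl carbon and to the pyrone carbon next to the ring oxygen. No link between two atoms is gone from the drawing. C8-C2 drops to a single bond, C9-C3 and C6-C4 each drop to a single bond, and C3-C6 rises to a double bond. C4 and C9 are now joined by three bridges of two atoms each: C6 and C3, C2 and C8, and the ring oxygen with the carbonyl carbon. The changed group sits directly on C2, an atom whose bonds change: on the left-hand side a carbon of the double bond, with C8 as its methylene end, on the right-hand side a ring carbon bonded to C4 and C8.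

Both reaction energies are defined alike: the difference between the separate, relaxed molecules of the two sides, with the left-hand side subtracted; in the solvent model no structure is relaxed again: reactants and products stand as optimised in the gas phase; a difference of 1.0 kcal/mol or less is too close to call; above that, the lower reaction energy is the more negative or less positive one; the level B3LYP-D3(BJ)/def2-SVP and electronic energy are common to the four reaction energies. In the gas phase the reaction energy of the cyclopropyl member is -25.5 kcal/mol and that of the propyl member -26.3 kcal/mol: a difference of 0.8 kcal/mol, too close to call. In a conductor-like polarizable continuum model of acetonitrile, -24.5 kcal/mol is computed as the reaction energy of the cyclopropyl member, -25.8 kcal/mol as that of the propyl member; the propyl member's reaction energy is the lower of the two, by 1.3 kcal/mol. The difference, the propyl member's reaction energy less the cyclopropyl member's, is itself a reaction energy: that of a formal exchange, the propyl member's reaction run forwards and the cyclopropyl member's run backwards. The step from the gas phase to the conductor-like model of acetonitrile changes the reaction energy of the cyclopropyl member by +1.0 kcal/mol and that of the propyl member by +0.5 kcal/mol; with its sign, the difference is -0.8 kcal/mol before and -1.3 kcal/mol after the change, 0.5 kcal/mol apart. For this class the count runs over 178 pairs, which draw on 125 reactions: signs aside, the median is 1.0 kcal/mol for a reaction energy's shift and 0.4 kcal/mol for a difference's change, and 0.8 kcal/mol bounds the change in eight pairs out of ten; a lower member can be named in the gas phase in 124 pairs: in the conductor-like model of acetonitrile the same member is lower in 115, the other in none, and the call is too close in 9; the pairs counted for the class include this pair. For one more pair from the class, take the difference in the conductor-like model of acetonitrile to be its value in the gas phase: within 0.8 kcal/mol of that value eight times out of ten; in 115 of the 124 ranked pairs the lower member stays the same; for a single reaction energy the median shift is 1.0 kcal/mol: at least twice a difference's 0.4 kcal/mol; whether the continuum model is right in itself, these counts do not say. The rule, applied to this pair, misses by 0.5 kcal/mol, within the 0.8 kcal/mol allowed; in the gas phase no lower member can be named, while in the conductor-like model of acetonitrile the propyl member lies lower.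

How often such an estimate holds was counted on some computed cases of the class; for further cases it may hold less often.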